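In `[BH3-:5][NH3+:1].C[C@H](Cl)[CH:6]=[O:9]>>[BH2:5][NH2:1].C[C@H](Cl)[CH2:6][OH:9]`, which bonds change, and what does this step say for a further step of its class? As drawn, from left to right, this step is a transfer of two hydrogens from an amine borane to a carbonyl group. H1-O9 and H5-C6 have to be made, and H1-N1 and B5-H5 have to be broken: H1 passes from N1 to O9, and H5 passes from B5 to C6. On the reactant side stand the amine borane `[BH3-:5][NH3+:1]`, with three hydrogens on each of B5 and N1, a formal negative charge on B5 and a formal positive charge on N1, and the aldehyde `C[C@H](Cl)[CH:6]=[O:9]`, whose C6 carries one hydrogen and a carbon bearing chlorine and a methyl group. On the product side stand `[BH2:5][NH2:1]`, with two hydrogens on each of B5 and N1 and neither atom charged, and the alcohol `C[C@H](Cl)[CH2:6][OH:9]`, whose C6 has two hydrogens and whose O9 has one. C6-O9 drops to a single bond. Both levels are run on one set of geometries, from B3LYP-D3(BJ)/def2-SVP; by reaction energy is meant the difference between the separate, relaxed molecules of the two sides; the comparison is of electronic energies in the gas phase. At M06-2X/def2-TZVP this step's reaction energy is -29.8 kcal/mol; at ωB97M-V/def2-TZVP it is -27.3 kcal/mol: the reaction energy shifts by +2.5 kcal/mol. Within the class, over 296 counted steps, the same change of level shifts the reaction energy by +2.3 kcal/mol in the median, by +2.0 kcal/mol to +2.7 kcal/mol in eight of ten; this step is among those counted and lies inside that span. For a further step in this class, add 2.3 kcal/mol to its reaction energy at M06-2X/def2-TZVP to estimate the one at ωB97M-V/def2-TZVP, with a margin of 0.4 kcal/mol, that span's farthest reach from its median; such a margin covers the move from one level to the other and says nothing of the error left at the second. For this step the rule yields -29.8 kcal/mol plus 2.3 kcal/mol, that is -27.5 kcal/mol, against -27.3 kcal/mol at ωB97M-V/def2-TZVP, 0.2 kcal/mol away, inside the margin.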